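Exam question: how high is the barrier of the step below, and which numbers can stand for that one word?

In `C[C:4]#[N+:8][N-:10][C:6](c1ccc(F)cc1)=[C:7](C)[CH3:1]>>C/[CH:4]=[N:8]/[N:10]=[C:6](/c1ccc(F)cc1)[C:7](C)=[CH2:1]`, the nitrile carbon C4 carries a methyl group and is triple-bonded to N8, which bears the formal positive charge. N10 bears the formal negative charge and is bonded to C6. C6 carries the fluorophenyl group and a double bond to C7. C7 holds two methyl groups, and one of them is C1, the carbon that carries H1. Comparing the two sides of the drawing, H1-C1 breaks and H1-C4 forms. Along the chain, C1-C7 rises to a double bond, C6-N10 rises to a double bond and C7-C6 drops to a single bond. N8-C4 is drawn triple on the left and double on the right.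

The step drawn here, read from left to right, is a [1,6] shift of hydrogen from a methyl group, cis to the dipole on the far carbon of the vinyl group, to the nitrile carbon of an N-vinyl nitrile imine, giving an azine. This shift is one of two rival steps of this nitrile imine, and this calculation does not show it to beat the other, ring closure to a 4H-pyrazole.

Two questions are open. How high does the saddle point of this shift stand above the reactant? And what happens to that height when one kind of energy replaces another?

Here the level is ωB97M-V/def2-TZVP//B3LYP-D3(BJ)/def2-SVP in the gas phase, energies are told in electronic energy and a barrier is measured from the reactant at its lowest located minimum, save where something else is named. The passage of H1 from C1 to C4 faces a 24.8 kcal/mol barrier at ωB97M-V/def2-TZVP//B3LYP-D3(BJ)/def2-SVP in the gas phase, in electronic energy, above the reactant at its lowest located minimum.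

Zero-point energy is the vibrational energy that a molecule retains even in its ground vibrational state. With this term included, the step has a 22.4 kcal/mol barrier at ωB97M-V/def2-TZVP//B3LYP-D3(BJ)/def2-SVP in the gas phase, in electronic energy with zero-point energy, above the reactant at its lowest located minimum. Enthalpy is the next kind on the way, and the step shows a 21.3 kcal/mol barrier at ωB97M-V/def2-TZVP//B3LYP-D3(BJ)/def2-SVP in the gas phase, in enthalpy, above the reactant at its lowest located minimum. Free energy then brings a 25.1 kcal/mol barrier at ωB97M-V/def2-TZVP//B3LYP-D3(BJ)/def2-SVP in the gas phase, in free energy (harmonic, 1 atm), above the reactant at its lowest located minimum. The treatment of the low modes is the next choice, and here the step has a 24.0 kcal/mol barrier at ωB97M-V/def2-TZVP//B3LYP-D3(BJ)/def2-SVP in the gas phase, in free energy (low modes after Grimme, 1 atm), above the reactant at its lowest located minimum.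

The standard state remains to be varied. For the harmonic treatment, the step shows a 25.1 kcal/mol barrier at ωB97M-V/def2-TZVP//B3LYP-D3(BJ)/def2-SVP in the gas phase, in free energy (harmonic, 1 M), above the reactant at its lowest located minimum. Beside it stands a 24.0 kcal/mol barrier at ωB97M-V/def2-TZVP//B3LYP-D3(BJ)/def2-SVP in the gas phase, in free energy (low modes after Grimme, 1 M), above the reactant at its lowest located minimum.

Where does the step lead? The step has a reaction energy of -25.6 kcal/mol at B3LYP-D3(BJ)/def2-SVP in the gas phase, in electronic energy, between the minima at the two ends of the path. It also shows a reaction energy of -30.8 kcal/mol at ωB97M-V/def2-TZVP//B3LYP-D3(BJ)/def2-SVP in the gas phase, in electronic energy, between the minima at the two ends of the path.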